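`C=[C:8]1O[C:4](O)=[C:7](N)[N:2]1C`

C4-C8 has to be made and N2-C8 has to be broken in `C=[C:8]1O[C:4](O)=[C:7](N)[N:2]1C>>C=[C:8]1O[C@:4]1(O)/[C:7](N)=[N:2]/C`. What is called its class here: steps of two public data sets, computed anew, whose bonds form, break and change in order between the same elements and in the same pattern as this one's. The reactant is a five-membered ring of C8, a ring oxygen, C4, C7 and N2, and it bears no formal charge. C8 stands between the ring oxygen and N2 and carries an exocyclic methylene group, drawn with a carbon-carbon double bond. C4 is bonded to the ring oxygen, carries a hydroxyl group and is joined to C7 by the ring's carbon-carbon double bond. C7 carries an amino group and is bonded to N2. N2 has three single bonds: to C7, to C8 and to its methyl group. The reacting atoms are C4, C7, N2 and C8; the ring oxygen is bonded to C4 and to C8 on both sides of the reaction. C8 exchanges N2 for C4 as a bonding partner and keeps its methylene group. N2-C7 rises to a double bond, and C4-C7 drops to a single bond. At the saddle point the reacting atoms form a ring of four atoms. The product `C=[C:8]1O[C@:4]1(O)/[C:7](N)=[N:2]/C` bears no formal charge and holds a new three-membered ring of C4, C8 and the oxygen. C4 is now a stereocentre as drawn, with the hydroxyl group and C7 as its substituents outside that ring, and C7 and N2 form an amino-substituted carbon-nitrogen double bond with the methyl group on N2. Both barriers are electronic energies in the gas phase, counted from the minimum at the reactant end of the path, on geometries from B3LYP-D3(BJ)/def2-SVP. This step's barrier reads 73.2 kcal/mol at M06-2X/def2-TZVP and 71.8 kcal/mol at ωB97M-V/def2-TZVP, a move by -1.4 kcal/mol. The 196 steps of its class computed alike show -1.6 kcal/mol in the median for that change, eight of ten between -2.2 kcal/mol and 0.0 kcal/mol: this step lies inside that span. The barrier at M06-2X/def2-TZVP with the class's median added came within 1.6 kcal/mol of the barrier at ωB97M-V/def2-TZVP in eight of ten or more of these steps: allow for as much on a next step of the class. This step's own sum, 71.6 kcal/mol, misses its barrier at ωB97M-V/def2-TZVP by 0.2 kcal/mol: within the allowance; with nothing added the two barriers lie 1.4 kcal/mol apart; this step is one of the 196 steps counted.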